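Take a look at the board, everyone: `COC(=O)[C:3]1=[C:1](c2cc(F)cc(F)c2)[O:4][C:7](=[O:10])[C:6]1=[O:2]>>COC(=O)[C:3]([C:1](c1cc(F)cc(F)c1)=[O:4])=[C:6]=[O:2].[C-:7]#[O+:10]`.

The forecaster reasoned that C7 should leave the ring with O10 as a diatomic fragment. It reasoned that the remaining four ring atoms would relax into a ketene, with C6 as its central carbon. The step drawn here, read from left to right, is a loss of carbon monoxide from a furan-2,3-dione to an alpha-oxoketene. You can read C7 straight off the drawing: it is bonded to O4 and to C6, and it carries O10. The ester group sits on C3, and the difluorophenyl ring sits on C1.

What should the climb cost? The forecaster reasoned that carbon monoxide would leave as a very stable closed-shell molecule. It reasoned that the two adjacent carbonyls of the ring would lose their mutual repulsion on cleavage. The forecaster expected the ester group and the ketene carbonyl to stabilise the new framework, and it thought the difluorophenyl ring would conjugate with the new ketone. The forecaster judged the height of the barrier from these features.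

And the two breaking bonds? The forecaster expected them to be unequally advanced. It reasoned that the bond between the two carbonyl carbons would be the weaker and more polarisable one. It expected the departing fragment to be best stabilised with C7 tethered mainly through oxygen. The forecaster thought O4-C7 would keep partial conjugation from O4 until late, and it expected that bond to be stretched less than C7-C6. The forecaster pictured both bonds lengthened with the ketene only partly formed, and it concluded that the transition state would be central.

Over to the calculation. The level is B3LYP-D3(BJ)/def2-TZVP//B3LYP-D3(BJ)/def2-SVP in the gas phase and the energies are given in electronic energy, unless something else is named; a barrier is counted from the reactant at its lowest located minimum. How many stages does the path have? The path has a single stage, and its saddle point has a single imaginary frequency of 258i cm-1.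

How high is that saddle point? On the geometries optimised at B3LYP-D3(BJ)/def2-SVP, the saddle point's and those of the minima on both sides, the barrier in electronic energy above the reactant at its lowest located minimum in the gas phase comes to 30.2 kcal/mol at B3LYP-D3(BJ)/def2-SVP, 28.1 kcal/mol at M06-2X/def2-TZVP, 28.8 kcal/mol at ωB97X-D/6-311+G(d,p), 29.7 kcal/mol at ωB97X-D/def2-TZVP and 25.5 kcal/mol at B3LYP-D3(BJ)/def2-TZVP. The blind forecast of 27.0 kcal/mol for the barrier in electronic energy above the reactant at its lowest located minimum at B3LYP-D3(BJ)/def2-TZVP//B3LYP-D3(BJ)/def2-SVP in the gas phase was 1.5 kcal/mol too high, which counts as a hit. Across the whole step, the calculation places a 13.2 kcal/mol reaction energy in electronic energy between the separate, relaxed molecules of the two sides at B3LYP-D3(BJ)/def2-TZVP//B3LYP-D3(BJ)/def2-SVP in the gas phase.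

Now you can measure the ring as it opens. The carbon-oxygen bond starts from an O4-C7 distance of 1.39 Å at the reactant end of the path and stands at an O4-C7 distance of 2.08 Å at the transition state. The forecast of 1.80 Å for O4-C7 was 0.28 Å too short. The carbon-carbon bond starts from a C7-C6 distance of 1.55 Å at the reactant end of the path and stands at a C7-C6 distance of 2.07 Å at the transition state. The forecast of 2.00 Å for C7-C6 was 0.07 Å too short, which counts as a hit.

What is happening to the electrons around these atoms? Bond orders are Wiberg bond orders in the IAO basis and charges are IAO charges, at B3LYP-D3(BJ)/def2-SVP. On the ring oxygen the calculation has a charge of -0.31 e on O4 at the reactant end of the path and a charge of -0.39 e on O4 at the transition state. The departing carbon carries a charge of 0.47 e on C7 at the reactant end of the path and a charge of 0.28 e on C7 at the transition state. The ketene carbon carries a charge of 0.30 e on C6 at the reactant end of the path and a charge of 0.44 e on C6 at the transition state.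

Look next at the bonds that stay. Along the opening ring, the optimised structure has O4-C1 with a bond order of 1.62 and C3-C1 with a bond order of 1.14. For the ketene unit, it has C6-C3 with a bond order of 1.37 and C6-O2 with a bond order of 1.99. The departing fragment shows C7-O10 with a bond order of 2.40.

Which way does the saddle point move the atoms? O4-C7 makes up 35% of the stretching of the two breaking bonds in the imaginary mode, and C7-C6 makes up 65% of the stretching of the two breaking bonds in the imaginary mode.

So how far have the breaking bonds come? The structure has O4-C7 with a bond order of 0.23 at the transition state and C7-C6 with a bond order of 0.37, with a synchronicity of 0.87 at the transition state. At the transition state, O4-C7 is further along than C7-C6. O4-C7 has covered 76% of the way to its product bond order at the transition state. C7-C6 has covered 58% of the way to its product bond order. The forecaster's guess that O4-C7 would be stretched less and lag behind C7-C6 does not hold. The two breaking bonds have made 67% of their change in bond order on average. The blind forecast that the transition state would be central does not hold: the transition state is late.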